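In `C[B:2](C)[C@H:4]1[CH:3]=[CH:7][C:6](C(F)(F)F)=[CH:9]1>>C[B:2](C)[C@@H:3]1[CH:4]=[CH:9][C:6](C(F)(F)F)=[CH:7]1`, B2-C3 has to form and B2-C4 has to break. The step drawn here, read from left to right, is a [1,5]-sigmatropic shift of a boryl group around a cyclopentadiene ring. The two sides of this step are mirror images of one molecule, which a drawing without stereo marks does not show: the step is degenerate.

Start with the reactant: a five-membered carbon ring holding two double bonds and one saturated carbon, C4. C4 carries one hydrogen and the boron B2, and B2 carries two methyl groups, which gives boron three partners in all. Next to C4 stands C3, a ring carbon with one hydrogen, double-bonded to C7. Going on round, C7 is joined by a single bond to C6, which carries the trifluoromethyl group and is double-bonded to C9; C9 has one hydrogen and links back to C4. Note to self: C3 and C4 are direct neighbours, so the boron ends on the adjacent ring carbon. In the product, C3 is the saturated carbon, bearing its hydrogen and B2, and C4 is a double-bond carbon with one hydrogen. C3-C7 drops to a single bond, C6-C9 drops to a single bond, C4-C9 rises to a double bond and C7-C6 rises to a double bond.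

Barriers from the reactant at its lowest located minimum, in electronic energy, in the gas phase, on geometries optimised at B3LYP-D3(BJ)/def2-SVP. At B3LYP-D3(BJ)/def2-SVP this step's barrier is 3.9 kcal/mol, at B3LYP-D3(BJ)/def2-TZVP 5.2 kcal/mol: a move by +1.3 kcal/mol. The class's own record, 92 steps computed alike: a median move of +0.8 kcal/mol, eight of ten from +0.3 kcal/mol to +1.5 kcal/mol: this step lies inside that span. On a next step computed alike the B3LYP-D3(BJ)/def2-SVP barrier and the class's median together estimate the barrier that B3LYP-D3(BJ)/def2-TZVP would give, allowance 0.7 kcal/mol: the sum lay that near in eight of ten or more of the steps counted. Left as it stands, this step's 3.9 kcal/mol at B3LYP-D3(BJ)/def2-SVP lies 1.3 kcal/mol from its barrier at B3LYP-D3(BJ)/def2-TZVP; the sum with the median, 4.7 kcal/mol, is 0.5 kcal/mol off, within the allowance. This step is not among the 92 steps counted.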